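`C[C:2](N)([O:1][CH2:4][CH3:3])[NH2:9]`

Question: what does exchanging the amino group on C2 for a hydroxy group do to the barrier of this fragmentation and to its transition state?

The single change is the spectator group on C2. The amino member starts from `CCOC(C)(N)N`, the hydroxy member from `CCOC(C)(N)O`, and everything else is kept. The labelled reaction of the amino member is `C[C:2](N)([O:1][CH2:4][CH3:3])[NH2:9]>>[H]/[N:9]=[C:2](/C)N.[O:1]=[CH2:4].[CH4:3]`. C2 is itself a reacting atom. It gives up its bond to the ethoxy oxygen, C2-O1 breaks, and C2-N9 rises to a double bond. The varied group therefore sits directly on an atom that changes its bonding. Around the ring of six reacting atoms, N9-H9 breaks, C3-H9 forms, C4-C3 breaks, and C4-O1 rises to a double bond, which releases formaldehyde and methane beside the imine fragment.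

How high is the barrier in each case? As a convention, barriers are counted from the minimum at the reactant end of the path; unless something else is named they are given in electronic energy, in the gas phase, at ωB97M-V/def2-TZVP//B3LYP-D3(BJ)/def2-SVP. According to the calculation, going from the amino member to the hydroxy member raises the barrier in electronic energy above the minimum at the reactant end of the path at ωB97M-V/def2-TZVP//B3LYP-D3(BJ)/def2-SVP in the gas phase by 9.0 kcal/mol, from 67.0 kcal/mol to 76.0 kcal/mol.

Now the transition states, bond by bond. The varied group stands on C2. The bond to ask about at the start is C2-O1. In the optimised structures, C2-O1 at the transition state of the hydroxy member, 2.20 Å, is shorter than that bond at the transition state of the amino member, 2.32 Å.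

How far has each bond come? For this, the bond orders are of Wiberg's kind, in the IAO basis, at B3LYP-D3(BJ)/def2-SVP. In the amino member, at the transition state of the amino member, C2-O1 is further along than C4-C3, and C2-O1 is further along than N9-H9 at the transition state of the amino member. Also, C2-O1 is further along than C3-H9 at the transition state of the amino member. For the hydroxy member, at the transition state of the hydroxy member, C2-O1 is further along than N9-H9, and at the transition state of the hydroxy member, C3-H9 is less advanced than C2-O1.

The carbon-carbon bond of the ethyl group comes next. In the amino case, C4-C3 is further along than N9-H9 at the transition state of the amino member, and at the transition state of the amino member, C3-H9 is less advanced than C4-C3. In the hydroxy case, at the transition state of the hydroxy member, N9-H9 is less advanced than C4-C3, and at the transition state of the hydroxy member, C3-H9 is less advanced than C4-C3.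

The hydrogen transfer to the methyl carbon is described by its lengths. The saddle point of the amino member has a C3-H9 distance of 1.59 Å at the transition state of the amino member; that of the hydroxy member has a C3-H9 distance of 1.56 Å at the transition state of the hydroxy member. For the remaining quantities, the two members are about the same in the N9-H9 distance, the C4-C3 distance, the mean share of their change in bond order that the four forming and breaking bonds have made and the synchronicity, all at the transition state. On the position along the path, the transition state is central in both members.

Where does the step end? Computed for the two ends of each path, the reaction energy in electronic energy between the minima at the two ends of the path at ωB97M-V/def2-TZVP//B3LYP-D3(BJ)/def2-SVP in the gas phase for the amino member, 15.3 kcal/mol, is lower than that for the hydroxy member, 19.6 kcal/mol.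

Which length at the transition state goes with the barrier in this pair?

In this pair the lower barrier in electronic energy above the minimum at the reactant end of the path at ωB97M-V/def2-TZVP//B3LYP-D3(BJ)/def2-SVP in the gas phase goes with the longer C2-O1 distance at the transition state.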